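Which of these two molecules pays for the new ring, and how much? The reaction as drawn is `CCOC(=O)[C:9]#[N+:7][O-:5].COC[C:3]#[N:1]>>CCOC(=O)[c:9]1[n:7][o:5][c:3](COC)[n:1]1`. The step drawn here, read from left to right, is a 1,3-dipolar cycloaddition of a nitrile oxide to a cyano group. Partner A is `CCOC(=O)[C:9]#[N+:7][O-:5]`, which bears O5, N7 and C9, and partner B is `COC[C:3]#[N:1]`, which bears N1 and C3.

Start with what the drawing alone can tell. In partner A, C9 is triply bonded to N7, N7 carries a positive formal charge, and O5 carries a negative one. The ester group stands on C9. In partner B, C3 is triply bonded to N1, and the methoxymethyl group stands on C3. The product is a five-membered ring, running C9, N7, O5, C3, N1 and back to C9. Two bonds have to form: C9-N1 and O5-C3. Nothing in the drawing settles what comes next, and several things have to be known. Is there an intermediate between the two closures, or a single passage? At the saddle point, how long are the new contacts? Which partner hands over electrons? What does it cost to bend each partner into shape?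

The passage comes first: the path has a single stage. At its saddle point the reacting atoms form a ring of five atoms, and the optimised structure has C9-N1 at 2.00 Å and O5-C3 at 2.32 Å at the transition state. The path ends with C9-N1 measuring 1.37 Å at the product end of the path and O5-C3 measuring 1.35 Å.

Distances alone leave open how much bonding exists at that point. Here the bond orders are of Wiberg's kind, in the IAO basis and the charges are IAO charges, at B3LYP-D3(BJ)/def2-SVP. In those terms, C9-N1 stands at 27% of its change in bond order at the transition state, and O5-C3 stands at 16% of its change in bond order. As for the sequence, along the path O5-C3 lags behind C9-N1. A sceptic also asks about the bonds that were there from the start. The saddle point has a C9-N7 bond order of 2.05 at the transition state, along with an N1-C3 bond order of 2.63 and an N7-O5 bond order of 1.42. Where does this place the structure on the path? The saddle point is early, and the two forming bonds have made 21% of their change in bond order on average at the transition state.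

Now the electrons. Which way does charge flow between the molecules? In the calculation, partner B has given up 0.05 e of charge at the transition state, and partner A has taken up 0.05 e of charge at the transition state. Which pair of frontier orbitals lies closer? The gap from the HOMO of partner B to the LUMO of partner A at B3LYP-D3(BJ)/def2-SVP, 6.2 eV, is smaller than the gap from the HOMO of partner A to the LUMO of partner B at B3LYP-D3(BJ)/def2-SVP, 7.7 eV.

Energies can enter at this stage. Unless the sentence names something else, read every energy as free energy (low modes after Grimme, 1 atm) at ωB97M-V/def2-TZVP on geometries from B3LYP-D3(BJ)/def2-SVP in the gas phase and every barrier as measured from the separated molecules. How high is the pass? The climb comes out as a barrier of 26.2 kcal/mol at ωB97M-V/def2-TZVP//B3LYP-D3(BJ)/def2-SVP in the gas phase, in free energy (low modes after Grimme, 1 atm), above the separated molecules. Where does the step end? It closes with a reaction energy of -41.0 kcal/mol at ωB97M-V/def2-TZVP//B3LYP-D3(BJ)/def2-SVP in the gas phase, in free energy (low modes after Grimme, 1 atm), between the separate, relaxed molecules of the two sides.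

That leaves the opening question, and it is answered in a different currency. Who pays for the bending? The electronic distortion energy of partner A at B3LYP-D3(BJ)/def2-SVP in the gas phase, 20.2 kcal/mol, is larger than that of partner B, 1.6 kcal/mol. And how does the bill settle once the partners meet? The 20.2 kcal/mol of electronic energy to distort partner A, the 1.6 kcal/mol of electronic energy to distort partner B and the electronic interaction energy of -12.7 kcal/mol between them add up to the barrier of 9.1 kcal/mol in electronic energy above the separated molecules at B3LYP-D3(BJ)/def2-SVP in the gas phase.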